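`CC(=O)[C:2](C)=[N+:5]=[N-:4].c1coc([C:8]#[N:9])n1`

The ring to keep in view has five atoms at the saddle point: C2, N5, N4, N9 and C8. As drawn, the reaction is `CC(=O)[C:2](C)=[N+:5]=[N-:4].c1coc([C:8]#[N:9])n1>>CC(=O)[C@:2]1(C)[N:5]=[N:4][N:9]=[C:8]1c1ncco1`. As drawn, from left to right, this step is a 1,3-dipolar cycloaddition of a diazo compound to a nitrile.

The diazo compound is `CC(=O)[C:2](C)=[N+:5]=[N-:4]`. C2 carries a methyl group and an acetyl group, and it is double-bonded to N5. N5 holds the formal plus charge and is double-bonded in turn to the end nitrogen N4, which holds the formal minus charge. The nitrile is `c1coc([C:8]#[N:9])n1`. Its body is an oxazole ring, with one oxygen and one nitrogen among five ring atoms, and the cyano group stands on the ring carbon between those two heteroatoms. C8 is the cyano carbon and N9 the cyano nitrogen, joined by a triple bond.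

Two bonds form. The diazo carbon C2 bonds to the cyano carbon C8, and C2-C8 is a new bond. The end nitrogen N4 bonds to the cyano nitrogen N9, and N4-N9 is a new bond. C2-N5 drops to a single bond. C8-N9 drops to a double bond. N5-N4 is drawn as a double bond on both sides of the arrow. The oxazole ring and the acetyl group are drawn unchanged.

The product, `CC(=O)[C@:2]1(C)[N:5]=[N:4][N:9]=[C:8]1c1ncco1`, is built on a new five-membered ring of two carbons and three nitrogens in a row. C2 now bears four single bonds, to the methyl group, the acetyl group, N5 and C8, and it is drawn as a stereocentre. C8 keeps the oxazole ring. The formal charges on N5 and N4 are gone.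

Counted from the separated molecules; in this class two molecules meet at the saddle point; all at B3LYP-D3(BJ)/def2-SVP in the gas phase, the geometries and harmonic frequencies too. Vibrations keep half a quantum each even at absolute zero: the zero-point energy; its change on the way to the saddle point goes into the barrier. In electronic energy 16.5 kcal/mol, with zero-point energy 17.3 kcal/mol: this reaction's correction comes to +0.8 kcal/mol. 47 reactions of the class are counted: their median correction is +1.4 kcal/mol, and four of five run from +0.9 kcal/mol to +1.8 kcal/mol. For a further reaction of the class: its electronic barrier plus 1.4 kcal/mol, margin 0.5 kcal/mol: enough in at least four of five counted reactions. This reaction's own sum, 17.9 kcal/mol, misses the computed 17.3 kcal/mol by 0.6 kcal/mol: outside the margin.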